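What is the barrier for losing dinitrogen from this bridged ring, and is it a single number?

Start with the drawing, `CC(=O)[C@@]1(C)C[C@:2]2(C)[N:7]=[CH:4][C@H:3]1[N:8]=[N:9]2`. C2 carries a methyl group and is bonded to N7, to N9 and to a methylene group. That methylene group leads to a quaternary carbon bearing the acetyl group and another methyl group, and this quaternary carbon is bonded to C3. C3 carries one hydrogen and is bonded to N8 and to C4. C4 is the imine carbon, double-bonded to N7. N8 and N9 form the azo bridge across the six-membered ring. In the step, C2-N9 and N8-C3 break, and the bridge leaves as dinitrogen. C2-N7 rises to a double bond, C3-C4 rises to a double bond, and C4-N7 drops to a single bond.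

The forecaster reasoned that the two carbon-nitrogen bonds would break in a single motion. It argued that the imine would keep the electron flow continuous and that no high-energy diradical would be needed. It expected a barrier beneath that of saturated azo bicycles. The forecaster thought that the new nitrogen triple bond would be a great energy sink. It reasoned that opening the bicycle would release further energy. The quaternary carbon should interrupt conjugation in the product ring, and the driving force should be weaker for that.

Now to the energies. Throughout, the level is ωB97M-V/def2-TZVP//B3LYP-D3(BJ)/def2-SVP in the gas phase and the energies are given in electronic energy, unless something else is named; a barrier is counted from the reactant at its lowest located minimum. The climb to the saddle point comes out as a barrier in electronic energy above the reactant at its lowest located minimum at ωB97M-V/def2-TZVP//B3LYP-D3(BJ)/def2-SVP in the gas phase that comes to 10.3 kcal/mol. The blind forecast of 27.0 kcal/mol for the barrier in electronic energy above the reactant at its lowest located minimum at ωB97M-V/def2-TZVP//B3LYP-D3(BJ)/def2-SVP in the gas phase was 16.7 kcal/mol too high. The whole step, dinitrogen included, comes with a -36.6 kcal/mol reaction energy in electronic energy between the separate, relaxed molecules of the two sides at ωB97M-V/def2-TZVP//B3LYP-D3(BJ)/def2-SVP in the gas phase. Concerning the driving force, the blind forecast of -45.0 kcal/mol for the reaction energy in electronic energy between the separate, relaxed molecules of the two sides at ωB97M-V/def2-TZVP//B3LYP-D3(BJ)/def2-SVP in the gas phase was 8.4 kcal/mol too low.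

Is that one barrier the whole answer? Swap the functional or the basis set, and the barrier in electronic energy above the reactant at its lowest located minimum in the gas phase, always with the saddle point and the minima on both sides as optimised at B3LYP-D3(BJ)/def2-SVP, comes to 7.1 kcal/mol at B3LYP-D3(BJ)/def2-SVP, 6.8 kcal/mol at B3LYP-D3(BJ)/6-31G(d), 5.6 kcal/mol at B3LYP-D3(BJ)/def2-TZVP, 9.8 kcal/mol at M06-2X/6-31G(d) and 10.3 kcal/mol at ωB97M-V/def2-TZVP. Each of these can be set against the level of the geometry. Staying with the same functional, going from B3LYP-D3(BJ)/def2-SVP to B3LYP-D3(BJ)/6-31G(d)//B3LYP-D3(BJ)/def2-SVP, in electronic energy in the gas phase, moves the barrier, counted from the reactant at its lowest located minimum, by 0.2 kcal/mol, which counts as about the same. On the basis-set side again, going from B3LYP-D3(BJ)/def2-SVP to B3LYP-D3(BJ)/def2-TZVP//B3LYP-D3(BJ)/def2-SVP, in electronic energy in the gas phase, lowers the barrier, counted from the reactant at its lowest located minimum, by 1.4 kcal/mol. For the functional, going from B3LYP-D3(BJ)/def2-SVP to M06-2X/6-31G(d)//B3LYP-D3(BJ)/def2-SVP, in electronic energy in the gas phase, raises the barrier, counted from the reactant at its lowest located minimum, by 2.8 kcal/mol.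

Last comes the medium. Going from the gas phase to a conductor-like polarizable continuum model of acetonitrile at B3LYP-D3(BJ)/def2-SVP, in electronic energy, raises the barrier, counted from the reactant at its lowest located minimum, by 1.7 kcal/mol. Next to it, going from the gas phase to the SMD (solvation model based on density) continuum model of acetonitrile at B3LYP-D3(BJ)/def2-SVP, in electronic energy, raises the barrier, counted from the reactant at its lowest located minimum, by 2.0 kcal/mol. Then comes the pair for the other solvent: going from the gas phase to a conductor-like polarizable continuum model of toluene at B3LYP-D3(BJ)/def2-SVP, in electronic energy, moves the barrier, counted from the reactant at its lowest located minimum, by 0.9 kcal/mol, which counts as about the same. Beside it, going from the gas phase to the SMD (solvation model based on density) continuum model of toluene at B3LYP-D3(BJ)/def2-SVP, in electronic energy, moves the barrier, counted from the reactant at its lowest located minimum, by 0.9 kcal/mol, which counts as about the same.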